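A: Start from the bonds in `CC(C)(C)/[C:5]([C:9](=[OH+])[CH:3]=[CH2:6])=[CH:2]\F>>CC(C)(C)[C:5]1=[C:9](O)[CH+:3][CH2:6][C@H:2]1F`. C6-C2 forms, C6-C3 drops to a single bond, C5-C2 drops to a single bond, C5-C9 rises to a double bond, the bond from C9 to the oxygen drops to a single bond, and nothing is broken outright.

B: What hangs on those atoms?

A: C2 carries the fluorine and one hydrogen. C5 carries the tert-butyl group and is joined to C9, which carries the oxygen. C6 is the methylene end of the chain, and C3 links it to C9.

B: And the charge?

A: As drawn, the formal positive charge stands on the oxygen in the reactant and on C3 in the product.

B: What does the new bond make?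

A: The product holds a five-membered ring, all carbon, and the oxygen stays outside it as a hydroxyl group.

A: The step drawn here, read from left to right, is a Nazarov cyclisation.

B: Then the questions. How high is the saddle point above the reactant? From which structure is that height counted? And how far does the number move when the same geometries go to other levels?

A: Energies are given in electronic energy at ωB97M-V/def2-TZVP//B3LYP-D3(BJ)/def2-SVP in the gas phase, unless something else is named, and a barrier is counted from the reactant at its lowest located minimum. The step carries a barrier of 14.5 kcal/mol in electronic energy above the reactant at its lowest located minimum at ωB97M-V/def2-TZVP//B3LYP-D3(BJ)/def2-SVP in the gas phase.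

B: Does the path itself start from that lowest minimum?

A: The path ends on a minimum of its own. The same saddle point has a barrier of 13.7 kcal/mol in electronic energy above the minimum at the reactant end of the path at ωB97M-V/def2-TZVP//B3LYP-D3(BJ)/def2-SVP in the gas phase.

B: Two numbers for one saddle point, then, and both correct. Keep the zero at the lowest minimum and leave the geometries as they are. What do the other levels give?

A: On the geometries optimised at B3LYP-D3(BJ)/def2-SVP, the saddle point's and those of the minima on both sides, the barrier in electronic energy above the reactant at its lowest located minimum in the gas phase comes to 15.9 kcal/mol at B3LYP-D3(BJ)/def2-SVP, 15.1 kcal/mol at B3LYP/6-31G(d), 14.3 kcal/mol at M06-2X/6-311+G(d,p), 12.7 kcal/mol at PBE0-D3(BJ)/def2-TZVP and 14.5 kcal/mol at ωB97M-V/def2-TZVP.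

B: Now set three of these against the level of the geometries. What does each change do?

A: Take them in turn. In electronic energy in the gas phase, the change from B3LYP-D3(BJ)/def2-SVP to B3LYP/6-31G(d)//B3LYP-D3(BJ)/def2-SVP moves the barrier, counted from the reactant at its lowest located minimum, by 0.8 kcal/mol, which counts as about the same. Next, in electronic energy in the gas phase, the change from B3LYP-D3(BJ)/def2-SVP to M06-2X/6-311+G(d,p)//B3LYP-D3(BJ)/def2-SVP lowers the barrier, counted from the reactant at its lowest located minimum, by 1.6 kcal/mol. Then, in electronic energy in the gas phase, the change from B3LYP-D3(BJ)/def2-SVP to PBE0-D3(BJ)/def2-TZVP//B3LYP-D3(BJ)/def2-SVP lowers the barrier, counted from the reactant at its lowest located minimum, by 3.2 kcal/mol.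

B: Where does the step lead?

A: The path has a reaction energy in electronic energy between the minima at the two ends of the path at ωB97M-V/def2-TZVP//B3LYP-D3(BJ)/def2-SVP in the gas phase that comes to -8.2 kcal/mol. It also has a reaction energy in electronic energy between the minima at the two ends of the path at B3LYP-D3(BJ)/def2-SVP in the gas phase that comes to -6.7 kcal/mol.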